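The methyl member starts from `C/[CH:4]=[N+:8](/C)[O-:3]` and the vinyl member from `C=C/[CH:4]=[N+:8](/C)[O-:3]`, and both take up the alkyne `C[C:9]#[C:6]c1ccccn1`. C4 carries the methyl or the vinyl group, and this group is the one change between the two reactions. C4 is also double-bonded to N8, which bears a methyl group and O3. On the alkyne, C9 carries a methyl group and C6 a pyridyl ring. For the methyl member the reaction is drawn as `C/[CH:4]=[N+:8](/C)[O-:3].C[C:9]#[C:6]c1ccccn1>>C[C@H:4]1[N:8](C)[O:3][C:6](c2ccccn2)=[C:9]1C`. The new bonds are C4-C9 and O3-C6, C4-N8 drops to a single bond, and C9-C6 is drawn triple in the alkyne and double in the product. The varied group thus stands on an atom that gains a bond.

A vinyl group on C4 would be conjugated with the carbon-nitrogen double bond, and the forecaster reasoned that this conjugation would act in two opposing ways. The forecaster reasoned that it would stabilize the separated reactant, and that giving it up at C4 would tend to raise the barrier. It expected a narrower frontier orbital gap to the alkyne as well. The forecaster thought the vinyl group would help the main orbital interaction more than a methyl group would. The forecaster concluded that this help would outweigh the penalty. It expected the vinyl member to have the lower barrier and guessed a size for the gap.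

The level is ωB97M-V/def2-TZVP//B3LYP-D3(BJ)/def2-SVP in the gas phase, the energies are given in electronic energy and a barrier is counted from the separated molecules, unless something else is named. On the direction of the effect, the blind forecast that the vinyl member would have the lower barrier holds: the barrier in electronic energy above the separated molecules at ωB97M-V/def2-TZVP//B3LYP-D3(BJ)/def2-SVP in the gas phase for the vinyl member, 14.9 kcal/mol, is lower than that for the methyl member, 16.2 kcal/mol. In the calculation, the barrier in electronic energy above the separated molecules at ωB97M-V/def2-TZVP//B3LYP-D3(BJ)/def2-SVP in the gas phase of the methyl member lies 1.3 kcal/mol above that of the vinyl member. The blind forecast of 1.3 kcal/mol for the gap by which the vinyl member would lie below the other, both barriers taken in electronic energy above the separated molecules at ωB97M-V/def2-TZVP//B3LYP-D3(BJ)/def2-SVP in the gas phase, came out exactly right, which counts as a hit.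

Each transition state can now be read bond by bond. The bond orders are of Wiberg's kind, in the IAO basis, at B3LYP-D3(BJ)/def2-SVP. The group stands on C4. The bond to ask about next is C4-C9. Here the share of its change in bond order that C4-C9 has made at the transition state of the methyl member, 39%, is larger than that at the transition state of the vinyl member, 32%. Then comes the bond at the other end of the dipole, where the share of its change in bond order that O3-C6 has made at the transition state of the methyl member, 24%, is smaller than that at the transition state of the vinyl member, 32%. For the vinyl member, O3-C6 and C4-C9 are about equally far along at the transition state of the vinyl member. Across both bonds, the mean share of their change in bond order that the two forming bonds have made at the transition state of the vinyl member, 32%, and that at the transition state of the methyl member, 32%, are about the same. The evenness of the change appears in the synchronicity: the synchronicity at the transition state of the vinyl member, 1.00, is larger than that at the transition state of the methyl member, 0.77. For the position along the path, the transition state is early in both members. At the product end of the step, the reaction energy in electronic energy between the separate, relaxed molecules of the two sides at ωB97M-V/def2-TZVP//B3LYP-D3(BJ)/def2-SVP in the gas phase for the vinyl member, -46.4 kcal/mol, is higher than that for the methyl member, -49.2 kcal/mol. Last comes the level of the geometries, where the barrier in electronic energy above the separated molecules at B3LYP-D3(BJ)/def2-SVP in the gas phase for the vinyl member, 10.4 kcal/mol, and that for the methyl member, 10.3 kcal/mol, are about the same.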